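`C[C@@:7]12C[C@@H](C3CCC3)[C@@H:6]([N:5]=[N:4]1)[N:9]=[N:2]2`

A: C7 in `C[C@@:7]12C[C@@H](C3CCC3)[C@@H:6]([N:5]=[N:4]1)[N:9]=[N:2]2>>C[C:7]1=[N:4][N:5]=[CH:6][C@H](C2CCC2)C1.[N:9]#[N:2]` carries a methyl group, C6 carries a single hydrogen, and the carbon next to C6 carries a cyclobutyl group. A methylene carbon stands between that carbon and C7.

B: What is the skeleton?

A: C7 and C6 are bridgeheads. Three bridges of two atoms each join them: N4 and N5 with their double bond, N2 and N9 with theirs, and the methylene carbon with the cyclobutyl-bearing carbon. Every ring of the bicycle is six-membered.

B: Which bridge leaves?

A: The one with N2 and N9. The products as drawn show it as dinitrogen, and the remaining ring keeps N4 and N5.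

B: Which bonds go, then?

A: Two bonds break, C7-N2 and N9-C6. No bond forms between atoms that were apart.

B: What happens at the bridgeheads?

A: C7 starts with four neighbours: the methyl carbon, the methylene carbon, N4 and N2. With C7-N2 broken it has three, so C7-N4 rises to a double bond. C6 starts with its hydrogen, the cyclobutyl-bearing carbon, N5 and N9. With N9-C6 broken, C6-N5 rises to a double bond.

B: And N5-N4?

A: N5-N4 drops to a single bond, and N2-N9 rises to a triple bond. The product ring runs C7, N4, N5, C6, the cyclobutyl-bearing carbon, the methylene carbon, and it is six-membered.

B: Do the substituents take part?

A: The methyl group and the cyclobutyl group keep their bonds, and the cyclobutyl-bearing carbon remains a stereocentre as drawn.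

B: How high is the barrier to this extrusion?

A: Each number in a solvent rests on single points at the gas-phase geometries, in electronic energy at B3LYP-D3(BJ)/def2-SVP, and is set against the gas phase; the barrier is counted from the minimum at the reactant end of the path; up to 0.5 kcal/mol counts as about the same. The calculation finds for this step a barrier of 9.9 kcal/mol in the gas phase.

B: For acetonitrile, the conductor-like model leaves the barrier unchanged to the tenth of a kcal/mol; SMD raises it by 0.4 kcal/mol: both count as about the same as in the gas phase.

A: For toluene, the conductor-like model raises the barrier by 0.1 kcal/mol; SMD raises it by 0.3 kcal/mol: both count as about the same as in the gas phase.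

B: Acetonitrile and toluene leave the barrier about where the other does, 0.1 kcal/mol apart, both in the conductor-like model.

A: By charge is meant the IAO charge.

B: As drawn, the labelled atoms are the bridgeheads C7 and C6 and the nitrogens N2, N4, N5 and N9: C7-N2 and N9-C6 break, C7-N4 and C6-N5 rise to double bonds, N5-N4 drops to a single bond, and N2-N9 rises to a triple bond.

A: Signs aside, the labelled atoms bear about as much charge at the transition state as at the reactant end of the path. Of every 100 steps computed alike whose labelled atoms bear about as much charge, signs aside, at the transition state, acetonitrile in the conductor-like model lowers the barrier in 51, leaves it about the same in 33 and raises it in 16: this step is one of the 33 with about the same barrier; in SMD acetonitrile leaves this step's barrier about the same.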